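Two structures start this case: `CO[c:5]1o[cH:4][cH:2][cH:6]1` and `Brc1ccc(C[CH:7]=[O:3])cc1`. In the ring compound, five ring atoms include one oxygen, and the two carbons bonded to that oxygen are C4 and C5. C5 carries a methoxy group, and C4 carries a hydrogen atom. C2 and C6 complete the ring, with C2 bonded to C4 and C6 bonded to C5. In the aldehyde, C7 is doubly bonded to O3 and joined through a methylene group to a benzene ring that bears bromine opposite that methylene group.

C4 and C5 are the two ends of the diene, and C7 and O3 are the two atoms that add to them. That leaves two ways of joining the partners. On the meta paths C4-C7 and C5-O3 form, as drawn in `CO[c:5]1o[cH:4][cH:2][cH:6]1.Brc1ccc(C[CH:7]=[O:3])cc1>>CO[C@@:5]12O[C@@H:4]([CH:2]=[CH:6]1)[C@@H:7](Cc1ccc(Br)cc1)[O:3]2`. On the ortho paths C5-C7 and C4-O3 form, as drawn in `CO[c:5]1o[cH:4][cH:2][cH:6]1.Brc1ccc(C[CH:7]=[O:3])cc1>>CO[C@:5]12O[C@H:4]([CH:2]=[CH:6]1)[O:3][C@@H:7]2Cc1ccc(Br)cc1`. Each of these comes in an endo and an exo form, which makes four paths, and in all four the reacting atoms form a ring of six atoms at the transition state. C2-C6 rises to a double bond. C4-C2 drops to a single bond, C6-C5 drops to a single bond and C7-O3 drops to a single bond.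

The forecaster reasoned that the methoxy group would concentrate the highest occupied orbital of the diene on C4. The forecaster expected that the accepting orbital of the carbonyl group would be concentrated on C7. It reasoned that the meta paths would pair these two large coefficients. The forecaster argued that the ortho paths would force C7 onto the methoxy-bearing carbon and would therefore lie higher. The forecaster thought that the benzyl group would sit over the ring in the endo arrangement and that this contact should lower the transition state. It judged that the regiochemical effect would outweigh the endo and exo difference. The forecaster expected that the barriers would rise in the order endo meta, exo meta, endo ortho, exo ortho.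

The level is ωB97M-V/def2-TZVP//B3LYP-D3(BJ)/def2-SVP in the gas phase, the energies are given in electronic energy and a barrier is counted from the separated molecules, unless something else is named. The blind forecast that the barriers would rise in the order the endo meta path, the exo meta path, the endo ortho path and the exo ortho path holds as far as the calculation tells them apart: in rising order of the barrier in electronic energy above the separated molecules at ωB97M-V/def2-TZVP//B3LYP-D3(BJ)/def2-SVP in the gas phase: the endo meta path, 12.5 kcal/mol, and the exo meta path, 13.2 kcal/mol, about the same; the exo ortho path, 23.0 kcal/mol, and the endo ortho path, 23.4 kcal/mol, about the same.

Within the meta pair, the barrier in electronic energy above the separated molecules at ωB97M-V/def2-TZVP//B3LYP-D3(BJ)/def2-SVP in the gas phase of the endo meta path and that of the exo meta path lie 0.7 kcal/mol apart, which counts as about the same. The endo meta path and the exo meta path lie too close to name a winner. Between the two regiochemistries, the barrier in electronic energy above the separated molecules at ωB97M-V/def2-TZVP//B3LYP-D3(BJ)/def2-SVP in the gas phase of the endo meta path lies 10.9 kcal/mol below that of the endo ortho path. For the exo ortho path, the barrier in electronic energy above the separated molecules at ωB97M-V/def2-TZVP//B3LYP-D3(BJ)/def2-SVP in the gas phase of the endo meta path lies 10.5 kcal/mol below that of the exo ortho path.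

What distinguishes the transition states themselves? Bond orders are Wiberg bond orders in the IAO basis and charges are IAO charges, at B3LYP-D3(BJ)/def2-SVP. The transition state is central in all four paths. How far have the two forming bonds come? On average the two forming bonds stand at 48% of their change in bond order at the transition state of the endo meta path, and on average the two forming bonds stand at 48% of their change in bond order at the transition state of the exo meta path. Turning to the ortho paths, on average the two forming bonds stand at 49% of their change in bond order at the transition state of the exo ortho path, and on average the two forming bonds stand at 50% of their change in bond order at the transition state of the endo ortho path.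

The two forming bonds can also be compared with each other. On the meta side, at the transition state of the endo meta path, C4-C7 is further along than C5-O3, and at the transition state of the exo meta path, C5-O3 is less advanced than C4-C7. On the ortho side, at the transition state of the exo ortho path, C5-C7 is further along than C4-O3. How evenly do the two forming bonds share the change? In rising order of the synchronicity at the transition state: the endo meta path, 0.55, and the exo meta path, 0.56, about the same; the exo ortho path, 0.76; the endo ortho path, 0.84.

Next come the charges, beginning with the two ends of the diene. The endo meta transition state carries C5 with a charge of 0.49 e at the transition state of the endo meta path beside C4 with a charge of 0.02 e. The exo meta transition state carries C5 with a charge of 0.49 e at the transition state of the exo meta path beside C4 with a charge of 0.02 e. The endo ortho transition state carries C5 with a charge of 0.33 e at the transition state of the endo ortho path beside C4 with a charge of 0.18 e. The exo ortho transition state carries C5 with a charge of 0.33 e at the transition state of the exo ortho path beside C4 with a charge of 0.17 e. At the carbonyl carbon, in rising order of the charge on C7 at the transition state: the endo ortho path, 0.11 e; the exo ortho path, 0.14 e, and the endo meta path, 0.15 e, and the exo meta path, 0.15 e, about the same. At the carbonyl oxygen, in rising order of the charge on O3 at the transition state: the endo meta path, -0.59 e, and the exo meta path, -0.58 e, about the same; the exo ortho path, -0.50 e; the endo ortho path, -0.47 e. Does the charge on O3 go along with the barrier?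

Among the four paths, in every pair that differs in both, the lower barrier in electronic energy above the separated molecules at ωB97M-V/def2-TZVP//B3LYP-D3(BJ)/def2-SVP in the gas phase goes with the more negative charge on O3 at the transition state.

In the meta products C5 bears three oxygen atoms: the methoxy oxygen, the ring oxygen and O3. In the ortho products C5 bears two oxygen atoms, and C4 bears two as well, the ring oxygen and O3. Between the separate molecules of the two sides, in rising order of the reaction energy in electronic energy between the separate, relaxed molecules of the two sides at ωB97M-V/def2-TZVP//B3LYP-D3(BJ)/def2-SVP in the gas phase: the exo meta path, -8.3 kcal/mol, and the endo meta path, -7.6 kcal/mol, about the same; the exo ortho path, -3.5 kcal/mol; the endo ortho path, -2.4 kcal/mol. Does the reaction energy go along with the barrier?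

Among the four paths, in every pair that differs in both, the lower barrier in electronic energy above the separated molecules at ωB97M-V/def2-TZVP//B3LYP-D3(BJ)/def2-SVP in the gas phase goes with the lower reaction energy between the separate, relaxed molecules of the two sides.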